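`[CH3:6][OH:5].FC(F)(F)[C:7](C1CC1)=[O:2]>>[CH2:6]=[O:5].FC(F)(F)[C@H:7](C1CC1)[OH:2]`

`[CH3:6][OH:5].FC(F)(F)[C:7](C1OCCO1)=[O:2]>>[CH2:6]=[O:5].FC(F)(F)[C@H:7](C1OCCO1)[OH:2]`

Each of the two reactions drawn here, read from left to right, is an uncatalysed transfer of two hydrogens from an alcohol to a carbonyl group.

Same in both: the alcohol is methanol, and the carbonyl partner is a ketone whose carbonyl carbon C7 carries a trifluoromethyl group and is double-bonded to O2. In methanol, C6 is the carbon and O5 the oxygen; H6 is one of the hydrogens on C6, and H5 is the hydroxyl hydrogen on O5. Two bonds form, H6-C7 and H5-O2, and two break, H6-C6 and O5-H5. C6-O5 rises to a double bond and C7-O2 drops to a single bond.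

The one thing changed is the second substituent on C7. The cyclopropyl member has a three-membered all-carbon ring there, bonded to C7 through one ring carbon. The 1,3-dioxolan-2-yl member has a five-membered ring there, with two oxygens and three carbons, bonded to C7 through the carbon between the two oxygens. Either way the group sits directly on C7, an atom that gains a bond, and no bond inside the ring is drawn as changing.

Products: formaldehyde, from C6 and O5, plus a secondary alcohol in which C7 carries the former H6, the hydroxyl oxygen O2 with the former H5, the trifluoromethyl group and that member's ring.

Both members' barriers are counted from the separated molecules; at 1.0 kcal/mol or less a gap counts as too close to call; every barrier below is an electronic energy at B3LYP-D3(BJ)/def2-SVP; each structure is the one optimised in the gas phase, and the solvent model is laid on it by a single point.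

The cyclopropyl member's barrier stands at 20.3 kcal/mol and the 1,3-dioxolan-2-yl member's at 13.8 kcal/mol in the gas phase: the two lie 6.5 kcal/mol apart, and the 1,3-dioxolan-2-yl member has the lower barrier.

In a conductor-like polarizable continuum model of toluene, the cyclopropyl member has a barrier of 21.8 kcal/mol and the 1,3-dioxolan-2-yl member one of 15.1 kcal/mol; the 1,3-dioxolan-2-yl member's is the lower by 6.7 kcal/mol.

The barriers move by +1.5 kcal/mol for the cyclopropyl member and by +1.3 kcal/mol for the 1,3-dioxolan-2-yl member between the gas phase and the conductor-like model of toluene: the gap (the 1,3-dioxolan-2-yl member's barrier less the cyclopropyl member's) goes from -6.5 kcal/mol to -6.7 kcal/mol and so moves by 0.2 kcal/mol.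

Over 250 counted pairs, made of 226 reactions of this class, the median size of a barrier's move is 1.4 kcal/mol, that of a gap's move 0.2 kcal/mol; 0.5 kcal/mol or less holds for eight of ten gaps; 136 of the pairs have a gap that is called in the gas phase: in the conductor-like model of toluene the order is kept in 121 of these, turned round in none and too close to call in 15; the count holds this pair too.

With a further pair of the class in view, the gap in the conductor-like model of toluene is usually found within 0.5 kcal/mol of the gap in the gas phase; the barriers themselves move at least twice as far: 1.4 kcal/mol in the median against 0.2 kcal/mol; none of these numbers says how accurate the continuum model is.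

With 0.2 kcal/mol, the move of this pair's gap lies within the 0.5 kcal/mol that eight of ten keep; the pair's order holds: the 1,3-dioxolan-2-yl member has the lower barrier in the gas phase and in the conductor-like model of toluene.

How often such an estimate holds was counted on some computed cases of the class; for further cases it may hold less often.

Outside that comparison, on the same geometries, the more reliable ωB97M-V/def2-TZVP gives gas-phase barriers of 29.8 kcal/mol for the cyclopropyl member and 23.6 kcal/mol for the 1,3-dioxolan-2-yl member.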